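`C[CH:8]=[C:5]=O.CC=[C:9]=[O:6]`

Start with what the forecaster could see, and what stayed hidden. It had the two drawn molecules, the product, and the list of bonds that change. It had no computed length, no energy, no bond order. You are in the same position for the next minute, so look at the drawing with me.

Both reactants are the same molecule, and partner A is `CC=C=O`, which bears C5 and C8, and partner B is `CC=C=O`, which bears O6 and C9. The product `C/C=[C:9]1\[O:6][C:5](=O)[C@H:8]1C` holds a four-membered ring with one oxygen in it. Which bonds close that ring? C8-C9 forms, and C5-O6 forms. The whole change reads `C[CH:8]=[C:5]=O.CC=[C:9]=[O:6]>>C/C=[C:9]1/[C@H:8](C)[C:5](=O)[O:6]1`.

How did the forecaster argue from there? The forecaster reasoned that the terminal carbon of such a cumulated system is the nucleophilic end and that the middle carbon is the electrophilic one. It expected the methyl group on C8 to sharpen that nucleophilic character. The carbon-carbon bond should therefore carry the charge from one molecule to the other, and the forecaster thought that this bond would be the more developed of the two at the saddle point. The oxygen was expected to stay at a greater distance from the middle carbon of its partner. On the energy, the forecaster argued that both cumulated systems would have to be bent out of shape, and it reasoned that the polarity of the approach would pay some of this back. With one bond developed and the other not, the forecaster judged that the saddle point should lie midway between the two sides.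

Now the calculation, one item after the other. Where does the carbon-carbon contact stand? The optimised saddle point has a C8-C9 distance of 1.69 Å at the transition state. On this length, the forecast of 2.10 Å for C8-C9 came out 0.41 Å too long. And the oxygen? The same structure shows a C5-O6 distance of 2.45 Å. The forecast of 2.50 Å for C5-O6 came out 0.05 Å too long, which counts as a hit.

Lengths tell you where the atoms are; you also want a count of the bonding between them. One convention is needed for that: charges are IAO charges and bond orders are Wiberg bond orders in the IAO basis, at B3LYP-D3(BJ)/def2-SVP. By that count, C8-C9 has covered 67% of the way to its product bond order at the transition state, and C5-O6 has covered 13% of the way to its product bond order. What does this give for the pair? In the calculation, on average the two forming bonds stand at 40% of their change in bond order. Turning to the place of the saddle point on the way from reactants to product, the blind forecast that the transition state would be central holds: the saddle point is central.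

What remains is the height of the climb. Before any energy, fix the terms: unless something else is named, an energy here is an electronic energy at ωB97X-D/def2-TZVP on geometries from B3LYP-D3(BJ)/def2-SVP in the gas phase, and a barrier is counted from the separated molecules. What does it cost to bring the two molecules into their shapes at the saddle point? Here the 11.6 kcal/mol of electronic energy to distort partner A, the 28.4 kcal/mol of electronic energy to distort partner B and the electronic interaction energy of -23.0 kcal/mol between them add up to the barrier of 17.0 kcal/mol in electronic energy above the separated molecules at B3LYP-D3(BJ)/def2-SVP in the gas phase. That figure belongs to the method of the geometries. For the height itself the calculation arrives at a barrier in electronic energy above the separated molecules at ωB97X-D/def2-TZVP//B3LYP-D3(BJ)/def2-SVP in the gas phase that comes to 19.0 kcal/mol. Set against this value, the blind forecast of 27.0 kcal/mol for the barrier in electronic energy above the separated molecules at ωB97X-D/def2-TZVP//B3LYP-D3(BJ)/def2-SVP in the gas phase came out 8.0 kcal/mol too high.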